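What exactly do people mean by the barrier of this step, when several different numbers can be quoted for the same saddle point?

Let us start with what the structures show: `[CH2:1]=[CH:8][CH:7]=[CH2:6].c1ccc([C:3](c2ccccc2)=[S:9])cc1>>c1ccc([C:3]2(c3ccccc3)[CH2:1][CH:8]=[CH:7][CH2:6][S:9]2)cc1`. C3 carries two phenyl rings and a double bond to S9. C1 and C6 are the two methylene ends of the diene, with no substituent on them, and each stands next to a carbon bearing one hydrogen, C8 and C7 respectively. Reading across the arrow, C1-C3 forms and C6-S9 forms. C3-S9 drops to a single bond, C1-C8 drops to a single bond, C7-C6 drops to a single bond, and C8-C7 rises to a double bond. The product is a six-membered ring holding one sulfur atom, with both phenyl rings on the same carbon.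

As drawn, from left to right, this step is a hetero-Diels-Alder reaction of a diene with a thiocarbonyl compound.

So what is open? How high does the saddle point stand, and what becomes of that figure when the kind of energy or the level of theory changes?

We need a convention before any figure means anything: unless the sentence names something else, read every energy as electronic energy at ωB97M-V/def2-TZVP on geometries from B3LYP-D3(BJ)/def2-SVP in the gas phase and every barrier as measured from the separated molecules. On that footing, the calculation finds a barrier of 15.9 kcal/mol in electronic energy above the separated molecules at ωB97M-V/def2-TZVP//B3LYP-D3(BJ)/def2-SVP in the gas phase.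

Now go through the kinds of energy, one at a time. Bring in zero-point energy, and the step shows a barrier of 17.2 kcal/mol in electronic energy with zero-point energy above the separated molecules at ωB97M-V/def2-TZVP//B3LYP-D3(BJ)/def2-SVP in the gas phase.

The next quantity is the heat taken up at constant pressure on reaching the saddle point. For this step, enthalpy brings a barrier of 16.5 kcal/mol in enthalpy above the separated molecules at ωB97M-V/def2-TZVP//B3LYP-D3(BJ)/def2-SVP in the gas phase.

Free energy is the next kind, and the harmonic treatment yields a barrier of 29.8 kcal/mol in free energy (harmonic, 1 atm) above the separated molecules at ωB97M-V/def2-TZVP//B3LYP-D3(BJ)/def2-SVP in the gas phase. Treating the low modes after Grimme yields a barrier of 30.3 kcal/mol in free energy (low modes after Grimme, 1 atm) above the separated molecules at ωB97M-V/def2-TZVP//B3LYP-D3(BJ)/def2-SVP in the gas phase.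

What about the standard state? The harmonic treatment then comes to a barrier of 27.9 kcal/mol in free energy (harmonic, 1 M) above the separated molecules at ωB97M-V/def2-TZVP//B3LYP-D3(BJ)/def2-SVP in the gas phase. The Grimme treatment comes to a barrier of 28.4 kcal/mol in free energy (low modes after Grimme, 1 M) above the separated molecules at ωB97M-V/def2-TZVP//B3LYP-D3(BJ)/def2-SVP in the gas phase.

Now return to electronic energy, keep the geometries, and change the level of theory. With the saddle point and the minima on both sides kept as optimised at B3LYP-D3(BJ)/def2-SVP, the barrier in electronic energy above the separated molecules in the gas phase comes to 9.5 kcal/mol at B3LYP-D3(BJ)/def2-SVP, 24.0 kcal/mol at B3LYP/6-31G(d), 13.1 kcal/mol at M06-2X/6-31G(d), 16.8 kcal/mol at ωB97X-D/6-311+G(d,p) and 15.9 kcal/mol at ωB97M-V/def2-TZVP.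

Each of these can also be placed beside the level that produced the geometries. To take them in turn, set against B3LYP-D3(BJ)/def2-SVP, B3LYP/6-31G(d)//B3LYP-D3(BJ)/def2-SVP raises the barrier, counted from the separated molecules, by 14.5 kcal/mol; both barriers are in electronic energy in the gas phase. Next, set against B3LYP-D3(BJ)/def2-SVP, M06-2X/6-31G(d)//B3LYP-D3(BJ)/def2-SVP raises the barrier, counted from the separated molecules, by 3.6 kcal/mol; both barriers are in electronic energy in the gas phase. Finally, set against B3LYP-D3(BJ)/def2-SVP, ωB97X-D/6-311+G(d,p)//B3LYP-D3(BJ)/def2-SVP raises the barrier, counted from the separated molecules, by 7.3 kcal/mol; both barriers are in electronic energy in the gas phase.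

And where does the step lead?

The step has a -33.3 kcal/mol reaction energy in electronic energy between the minima at the two ends of the path at ωB97M-V/def2-TZVP//B3LYP-D3(BJ)/def2-SVP in the gas phase.

The path has a -27.2 kcal/mol reaction energy in electronic energy between the minima at the two ends of the path at B3LYP-D3(BJ)/def2-SVP in the gas phase.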